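The exam question asks what happens along the path of the reaction `C1CC1[CH2:3][C:5][Cl:7]>>C1CC1/[CH:3]=[CH:5]\[Cl:7]`, where its transition state lies, how high its barrier stands and what reaction energy it has.

The answer starts with the groups on the reacting atoms. In the reactant, C5 carries the chlorine Cl7 and is otherwise bonded only to C3, so it has two neighbours and bears no hydrogen. Its neighbour C3 carries H3, a second hydrogen and the cyclopropyl group. The ring of that group has three carbon atoms and is drawn intact on both sides of the arrow. In the product, C5 carries Cl7 and the former H3, while C3 keeps its second hydrogen and the cyclopropyl group. Comparing the two sides, H3-C3 breaks, H3-C5 forms, and C3-C5 rises to a double bond. H3 is the one atom that trades one neighbour for another.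

The step drawn here, read from left to right, is a 1,2-shift of hydrogen in a singlet carbene.

For the heights along the path, the reasoning now turns to the calculation. The level is B3LYP-D3(BJ)/def2-SVP in the gas phase, the energies are given in electronic energy and a barrier is counted from the minimum at the reactant end of the path, unless something else is named. Bond orders are Wiberg bond orders in the IAO basis.

The atoms to watch are H3, C3 and C5, and the two distances to read run from H3 to each of the two carbons. In the calculation, the point at 23% of the stretch of the path in which the bonds change has an electronic energy at B3LYP-D3(BJ)/def2-SVP in the gas phase of 3.9 kcal/mol above the minimum at the reactant end of the path, with 1.66 Å for H3-C5 (bond order 0.17), 1.16 Å for H3-C3 (0.74).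

Where does the transition state lie? The transition state lies at 48% of the stretch of the path in which the bonds change.

How high is the barrier on this path? The computed climb comes to a barrier of 7.0 kcal/mol above the minimum at the reactant end of the path, in electronic energy at B3LYP-D3(BJ)/def2-SVP in the gas phase. Beside it stands a barrier of 6.7 kcal/mol above the minimum at the reactant end of the path, in electronic energy at ωB97M-V/def2-TZVP//B3LYP-D3(BJ)/def2-SVP in the gas phase.

How far have the forming and breaking bonds moved at the transition state? The two forming and breaking bonds have made 41% of their change in bond order at the transition state, on average: by that measure (under 40% early, over 60% late) it is central; where it lies on the way, in per cent of the stretch, is another measure. Along the path the bonds change in one stage.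

Beyond the transition state the path goes on. The bonds to read next are again H3-C5 and H3-C3. The calculation then has it that the point at 74% of the stretch of the path in which the bonds change has an electronic energy at B3LYP-D3(BJ)/def2-SVP in the gas phase of 2.2 kcal/mol below the minimum at the reactant end of the path, with 1.20 Å for H3-C5 (bond order 0.73), 1.51 Å for H3-C3 (0.19).

The point at 74% of that stretch is not the path's end: its energy stands 61.2 kcal/mol above the minimum at the product end of the path. The step as a whole has a reaction energy that comes to -63.4 kcal/mol between the minima at the two ends of the path, in electronic energy at B3LYP-D3(BJ)/def2-SVP in the gas phase.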